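How high is the barrier of the step `O=[S@@:6]1[CH2:3][C:9](C(F)F)=[CH:4][CH2:7][O:5]1>>O=[S:6]=[O:5].FC(F)[C:9](=[CH2:3])[CH:4]=[CH2:7]`, and what do its transition state and its changing bonds look like?

The step drawn here, read from left to right, is a retro-hetero-Diels-Alder loss of sulfur dioxide from a sultine to a diene.

The forecaster saw the structures, the bonds that change, the level and the medium, but it saw no number of the calculation. The structures show a ring of six atoms that runs S6, C3, C9, C4, C7, O5. The ring has its double bond between C9 and C4, the difluoromethyl group on C9, and a second oxygen on S6 outside the ring. In the step as drawn, C3-S6 and C7-O5 break. C9-C4 drops to a single bond, C3-C9 and C4-C7 rise to double bonds, and O5-S6 rises to a double bond.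

The forecaster reasoned that two strong sigma bonds would be traded for pi bonds and that the electronic energy change would therefore be uphill. It thought that the electron withdrawal of the difluoromethyl group on C9 would nudge the barrier up. The forecaster reasoned that C3-S6 would start out longer and weaker than C7-O5. It argued that sulfur should stabilise developing partial radical or cationic character better than oxygen. It expected C3-S6 to be stretched a great deal at the transition state and expected C7-O5 to be stretched less. The forecaster concluded that a transition state with both bonds stretched and a product side uphill should be central.

Now the calculated structures. The carbon-sulfur bond appears as C3-S6 measuring 1.85 Å at the reactant end of the path and then as C3-S6 measuring 2.26 Å at the transition state. The forecast of 2.50 Å for C3-S6 was 0.24 Å too long.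

On the oxygen side the path has C7-O5 measuring 1.43 Å at the reactant end of the path and then C7-O5 measuring 1.99 Å at the transition state. The forecast of 2.05 Å for C7-O5 was 0.06 Å too long, which counts as a hit. The guess that C7-O5 would be stretched less than C3-S6 does not hold: C7-O5 has lengthened more.

The electronic picture comes next. The charges are IAO charges and the bond orders are of Wiberg's kind, in the IAO basis, at B3LYP-D3(BJ)/def2-SVP. The ring oxygen carries -0.56 e on O5 at the reactant end of the path and then -0.68 e on O5 at the transition state. The sulfur carries 1.25 e on S6 at the reactant end of the path and then 1.28 e on S6 at the transition state.

Around the carbon chain the optimised structure has C3-C9 with a bond order of 1.36, C4-C7 with a bond order of 1.43 and C9-C4 with a bond order of 1.41. The sulfur side shows O5-S6 with a bond order of 1.12. The bond order of C3-S6 at the transition state, 0.41, and that of C7-O5, 0.39, are about the same. The path runs in one stage. C3-S6 stands at 53% of its change in bond order at the transition state, and C7-O5 stands at 60% of its change in bond order. The two breaking bonds have made 57% of their change in bond order on average. The blind forecast that the transition state would be central holds: the transition state is central.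

That leaves the energies. The level is ωB97M-V/def2-TZVP//B3LYP-D3(BJ)/def2-SVP in the gas phase and the energies are given in electronic energy, unless something else is named; a barrier is counted from the minimum at the reactant end of the path. For the whole step the calculation has a reaction energy in electronic energy between the minima at the two ends of the path at ωB97M-V/def2-TZVP//B3LYP-D3(BJ)/def2-SVP in the gas phase that comes to 7.7 kcal/mol. The climb to the saddle point comes out as a 25.6 kcal/mol barrier in electronic energy above the minimum at the reactant end of the path at ωB97M-V/def2-TZVP//B3LYP-D3(BJ)/def2-SVP in the gas phase. The blind forecast of 28.0 kcal/mol for the barrier in electronic energy above the minimum at the reactant end of the path at ωB97M-V/def2-TZVP//B3LYP-D3(BJ)/def2-SVP in the gas phase was 2.4 kcal/mol too high.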